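Which groups sit on the reacting atoms of `[CH3:7][OH:1].C/[N:9]=[CH:8]/c1ccc(Cl)cc1>>[CH2:7]=[O:1].C[NH:9][CH2:8]c1ccc(Cl)cc1`? As drawn, from left to right, this step is an uncatalysed transfer of two hydrogens from an alcohol to an imine.

The alcohol is methanol. C7 carries H7, two further hydrogens and O1, and O1 carries H1; no carbon group stands on O1 beyond C7 itself. The imine has a chlorophenyl group on C8, with the chlorine para to the ring carbon joined to C8, and a methyl group on N9. Beside that ring, C8 carries one hydrogen, and N9 carries no hydrogen at all. Both molecules are neutral, and no atom in them bears a formal charge.

Which atoms give up hydrogen, and which take it up? Both hydrogens leave the alcohol, one from its carbon and one from its oxygen, and both arrive on the imine, one at its carbon and one at its nitrogen. H7 passes from carbon to carbon, and H1 passes from oxygen to nitrogen.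

Which bonds change? Two bonds form, H7-C8 and H1-N9. Two bonds break, H7-C7 and O1-H1. C7-O1 rises to a double bond, and C8-N9 drops to a single bond. The heavy atoms of the one molecule form no bond to those of the other, so two molecules leave as two molecules. The methyl group and the chlorophenyl group take no part in these changes as drawn.

What is new in the products? Formaldehyde has its carbon-oxygen double bond, with two hydrogens on C7 and none on O1. The secondary amine has the new bond H1-N9, and C8 is now a methylene carbon between the chlorophenyl group and N9.

The geometries come from B3LYP-D3(BJ)/def2-SVP; the barriers, electronic energies in the gas phase, count from the separated molecules. From B3LYP-D3(BJ)/def2-SVP to ωB97M-V/def2-TZVP this step's barrier goes from 21.3 kcal/mol to 31.6 kcal/mol: by +10.3 kcal/mol. In its class, 50 steps computed alike, the same change comes to +10.6 kcal/mol in the median and to between +10.3 kcal/mol and +12.3 kcal/mol in eight of ten: this step lies at the lower edge of that span. What to allow for on a next step of this class computed alike: 1.7 kcal/mol around the barrier at B3LYP-D3(BJ)/def2-SVP with the class's median added, as in eight of ten or more of these steps. This step's own sum, 31.9 kcal/mol, misses its barrier at ωB97M-V/def2-TZVP by 0.3 kcal/mol: within the allowance; with nothing added the two barriers lie 10.3 kcal/mol apart; this step is one of the 50 steps counted.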